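Question: which bonds change in the step `C[Se@:2](=[O:8])[CH2:4][CH2:7]c1ccccn1>>C[Se:2][OH:8].c1ccc([CH:7]=[CH2:4])nc1`, and what barrier does the calculation give for it?

In `C[Se@:2](=[O:8])[CH2:4][CH2:7]c1ccccn1` the selenium atom Se2 carries three groups as drawn: a methyl group, the oxygen O8 on a double bond, and the methylene carbon C4, which bears two hydrogens. C4 is joined to a further carbon, C7. C7 bears the hydrogen H7, one further hydrogen and a pyridine ring, attached through the ring carbon next to the ring nitrogen. Se2 is drawn as a stereocentre, and every species is drawn uncharged. The step drawn here, read from left to right, is a selenoxide syn elimination.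

Read along the bonds of the reactant, the atoms O8, Se2, C4, C7 and H7 make an open chain, and the one bond that forms joins its two ends: H7-O8 is the new bond. Two bonds break, H7-C7 and C4-Se2. C7-C4 rises to a double bond, and Se2-O8 drops to a single bond. The methyl group and the pyridine ring hold none of the bonds that change. One molecule gives two. At the saddle point the reacting atoms Se2, O8, H7, C7 and C4 form a ring of five atoms.

The selenium product `C[Se:2][OH:8]` has a hydroxyl group on Se2, made of O8 and H7, beside the methyl group. The carbon product `[CH2:4]=[CH:7]c1ccccn1` has a vinyl group on the pyridine ring: C7 bears the ring and one hydrogen, and C4 is a methylene end.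

The geometries come from B3LYP-D3(BJ)/def2-SVP; the barriers, electronic energies in the gas phase, count from the reactant at its lowest located minimum. From B3LYP-D3(BJ)/def2-SVP to B3LYP-D3(BJ)/def2-TZVP this step's barrier goes from 15.5 kcal/mol to 18.0 kcal/mol: by +2.5 kcal/mol. Its class, 64 steps computed alike, has a median of +2.6 kcal/mol for that change, with eight of ten from +1.8 kcal/mol to +3.2 kcal/mol: this step lies inside that span. What to allow for on a next step of this class computed alike: 0.8 kcal/mol around the barrier at B3LYP-D3(BJ)/def2-SVP with the class's median added, as in eight of ten or more of these steps. This step's own sum, 18.1 kcal/mol, misses its barrier at B3LYP-D3(BJ)/def2-TZVP by 0.1 kcal/mol: within the allowance; without the median added the miss is 2.5 kcal/mol; this step is one of the 64 steps counted.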